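`O=S(=O)(c1ccccc1)[CH:8]=[N+:7]=[N-:3].FC(F)(F)[C:4]#[CH:2]>>O=S(=O)(c1ccccc1)[C@H:8]1[N:7]=[N:3][CH:2]=[C:4]1C(F)(F)F`

`c1ccc([CH:8]=[N+:7]=[N-:3])cc1.FC(F)(F)[C:4]#[CH:2]>>FC(F)(F)[C:4]1=[CH:2][N:3]=[N:7][C@@H:8]1c1ccccc1`

One class holds both reactions shown: taken from left to right as drawn, either one is a 1,3-dipolar cycloaddition of a diazo compound to an alkyne.

The single change between the two structures is the group on C8: the phenylsulfonyl member has a phenylsulfonyl group there, the phenyl member a phenyl group. On the left-hand side of each reaction stand two molecules. One is a diazo compound, a chain of C8, N7 and N3, in which C8 carries a hydrogen and the varied group, N7 a formal positive charge and N3 a formal negative charge. The other is an alkyne whose C4 and C2 are joined by a triple bond, with a trifluoromethyl group on C4 and a hydrogen on C2. On the right-hand side of each reaction stands one uncharged molecule with a ring of five atoms: C8, N7, N3, C2 and C4. Two bonds are new there, C8-C4 and N3-C2, and they close the ring. No pair of bonded atoms is parted: C8-N7 drops to a single bond, and C4-C2 drops to a double bond. The varied group stands on C8 on both sides, directly on an atom whose bonds change. In the phenylsulfonyl member, sulfur is the atom bonded to C8, and the phenyl ring is bonded to that sulfur; in the phenyl member, a carbon of the phenyl ring is bonded to C8.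

Reaction energies are ranked with their signs, the more negative being the lower, and not ranked at 1.0 kcal/mol or less apart; one definition serves both members: right-hand side less left-hand side, taken between the separate, relaxed molecules of the two sides; the four reaction energies are electronic energies, computed at B3LYP-D3(BJ)/def2-SVP; the four numbers rest on the structures optimised in the gas phase.

For the reaction energy in the gas phase the calculation returns -59.6 kcal/mol for the phenylsulfonyl member and -54.5 kcal/mol for the phenyl member: a difference of 5.1 kcal/mol, and the phenylsulfonyl member lies lower.

The reaction energies in a conductor-like polarizable continuum model of toluene are -59.4 kcal/mol (the phenylsulfonyl member) and -55.0 kcal/mol (the phenyl member); the difference comes to 4.4 kcal/mol, and the lower value belongs to the phenylsulfonyl member.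

The difference, the phenyl member's reaction energy less the phenylsulfonyl member's, is what a formal exchange would cost or give: the phenyl member's reaction forwards together with the phenylsulfonyl member's backwards.

From the gas phase to the conductor-like model of toluene, +0.2 kcal/mol is the shift of the phenylsulfonyl member's reaction energy and -0.5 kcal/mol that of the phenyl member's; the difference between the two changes by 0.7 kcal/mol, from +5.1 kcal/mol to +4.4 kcal/mol.

For 329 pairs from 315 reactions of the class, this change of medium shifts a reaction energy by 0.5 kcal/mol and the difference within a pair by 0.3 kcal/mol, median sizes; in eight pairs out of ten the difference changes by at most 0.8 kcal/mol; for the 261 pairs that can be ranked in the gas phase, the ranking in the conductor-like model of toluene is the same in 241, reversed in none and too close to call in 20; that count includes this pair.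

If the pair is a new one of this class, estimate the difference in the conductor-like model of toluene by the one in the gas phase; eight times out of ten the two lie within 0.8 kcal/mol; the lower member stays the lower in 241 of 261 pairs that can be ranked; single reaction energies are shifted more, but less than twice as much: 0.5 kcal/mol against 0.3 kcal/mol in the median; the 0.8 kcal/mol reflects how the differences scatter, not how accurate the continuum model is.

The rule, applied to this pair, misses by 0.7 kcal/mol, within the 0.8 kcal/mol allowed; and the phenylsulfonyl member keeps the lower reaction energy from the gas phase to the conductor-like model of toluene.

How often such an estimate holds was counted on some computed cases of the class; for further cases it may hold less often.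

With the geometries unchanged, a better level, ωB97M-V/def2-TZVP, gives gas-phase reaction energies of -56.9 kcal/mol for the phenylsulfonyl member and -57.7 kcal/mol for the phenyl member. By those values the two reaction energies are too close to rank. In toluene, by the same solvent shifts as above, they become -56.7 kcal/mol for the phenylsulfonyl member and -58.2 kcal/mol for the phenyl member, so there the phenyl member has the lower reaction energy, the reverse of the order found above.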